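`Br[C:6]#[N+:2][O-:7].CC(C)(C)/[CH:5]=[CH:8]/[N+](=O)[O-]`

The ring of five atoms in which the bonds change is made up of C6, N2 and O7 from one molecule and C5 and C8 from the other, and the whole change is written `Br[C:6]#[N+:2][O-:7].CC(C)(C)/[CH:5]=[CH:8]/[N+](=O)[O-]>>CC(C)(C)[C@H:5]1[O:7][N:2]=[C:6](Br)[C@@H:8]1[N+](=O)[O-]`. The first molecule, `Br[C:6]#[N+:2][O-:7]`, is a nitrile oxide: a chain of three heavy atoms in which C6 is triply bonded to N2 and N2 is bonded to O7. N2 carries a positive formal charge and O7 a negative one. Bromine is bonded to C6 and is the sole substituent of this molecule. The second molecule, `CC(C)(C)/[CH:5]=[CH:8]/[N+](=O)[O-]`, is a nitroalkene with a double bond between C5 and C8, each of these carbons carrying one hydrogen. C5 bears a tert-butyl group, and C8 bears a nitro group through its nitrogen atom. As drawn, the alkene is (E), with these two groups on opposite sides of the double bond.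

In one step, two new bonds form: C6-C8 joins the carbon of the nitrile oxide to the nitro-bearing alkene carbon, and O7-C5 joins its oxygen to the carbon with the tert-butyl group. C6-N2 drops from a triple to a double bond, and C8-C5 drops to a single bond. The formal charges on N2 and O7 are gone from the drawn product, `CC(C)(C)[C@H:5]1[O:7][N:2]=[C:6](Br)[C@@H:8]1[N+](=O)[O-]`. Its five-membered ring runs from O7 through N2, C6, C8 and C5 back to O7. Bromine remains on C6, now the carbon of the ring's double bond to N2. The nitro group remains on C8, the ring neighbour of C6, and the tert-butyl group remains on C5, the ring neighbour of O7. C5 and C8 each keep their hydrogen and are drawn as stereocentres.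

A card of this reaction's class is counted over 37 reactions that we have computed ourselves, each with a path that joins its two ends; each is, as drawn, a 1,3-dipolar cycloaddition of a nitrile oxide to an alkene; all of them pair a nitrile oxide with an (E)-1,2-disubstituted alkene, come from parent structures in which the group on the nitrile oxide's carbon and the (E) group on the beta carbon of the nitroalkene are varied, and have 13 to 16 non-hydrogen atoms in all. Energies are electronic energies at ωB97M-V/def2-TZVP//B3LYP-D3(BJ)/def2-SVP in the gas phase; a barrier counts from the separated molecules. On the card the middle eight tenths of the barriers run from 8.7 kcal/mol to 14.1 kcal/mol, around a median of 11.5 kcal/mol. As an estimate for a member left out, the median of the others has a mean absolute error of 1.8 kcal/mol; for 65% of the members it lies within two kcal/mol. For this reaction the estimate, the median of the other members, is 11.5 kcal/mol. The calculation gives a barrier of 8.8 kcal/mol. Against the card's middle eight tenths this barrier lies at the span's lower edge. The estimate missed by 2.7 kcal/mol, too high; that is larger than the card's mean error of 1.8 kcal/mol. At the saddle point, for C6-C8 eight of ten of the card's reactions have 2.10 Å to 2.23 Å, the card estimates 2.18 Å, and the calculation gives 2.27 Å; for O7-C5 eight of ten of the card's reactions have 2.22 Å to 2.42 Å, the card estimates 2.31 Å, and the calculation gives 2.30 Å. Judged by how far the bond changes have come, the transition state is early.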